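Let us start at the board with what the drawing gives us: `c1cc([CH:6]=[CH2:5])cs1.Clc1ccc([C:4](=[O:7])[O:10][OH:8])cc1>>c1cc([C@@H:6]2[CH2:5][O:8]2)cs1.Clc1ccc([C:4]([OH:7])=[O:10])cc1`. As drawn, from left to right, this step is an epoxidation of an alkene by a peracid (the Prilezhaev reaction). On the left, the alkene carries a five-membered ring with one sulfur in it. C6 bears that ring and one hydrogen, and C5 is the methylene end of the double bond. The ring carbon that holds C6 has two ring carbons beside it, and sulfur stands next to one of those. The peracid carries a six-membered carbon ring with a chlorine on it. C4 is attached to that ring, with O7 on it by a double bond and O10 by a single bond. O10 is joined to O8, and O8 carries H8. So O8 is the oxygen that moves across to the alkene. We write down what must happen: C5-O8, C6-O8 and H8-O7 form, while O8-H8 and O8-O10 break. In the drawing, C5-C6 drops to a single bond, C4-O7 drops to a single bond, and O10-C4 rises to a double bond. On the right of the arrow we have a three-membered ring holding one oxygen, next to a carboxylic acid.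

Two conventions go on the board at this point. The bond orders are of Wiberg's kind, in the IAO basis. What follows is electronic energy at B3LYP-D3(BJ)/def2-SVP in the gas phase wherever nothing else is named, with each barrier counted from the complex of the two partners.

Now we walk the path from the reactant end, with our eyes on the atoms around O8: once 25% of the stretch of the path in which the bonds change lies behind, the electronic energy at B3LYP-D3(BJ)/def2-SVP in the gas phase has come to 20.9 kcal/mol above the complex of the two partners; C5-O8 measures 2.02 Å (bond order 0.31), C6-O8 measures 2.38 Å (0.15), H8-O7 measures 1.69 Å (0.13), O8-H8 measures 1.00 Å (0.74), O8-O10 measures 1.76 Å (0.59). Where does the transition state lie? The transition state is reached at 29% of the stretch of the path in which the bonds change. At that point the calculation gives a barrier of 21.2 kcal/mol above the complex of the two partners, in electronic energy at B3LYP-D3(BJ)/def2-SVP in the gas phase. Beside it stands a barrier of 29.8 kcal/mol above the complex of the two partners, in electronic energy at ωB97M-V/def2-TZVP//B3LYP-D3(BJ)/def2-SVP in the gas phase. How far have the bond changes come there? Judged by how far the bond changes have come at the transition state, 24% on average (under 40% early, over 60% late), the transition state is early; the per cent of the stretch says where it lies on the way, which is another measure. Which of the two new carbon-oxygen bonds has come further at the transition state? C5-O8 is further along than C6-O8 at the transition state.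

Do the bonds change together or one after the other? Along the path C6-O8 lags behind C5-O8, and along the path O8-O10 changes before H8-O7. On the hydrogen's side, along the path H8-O7 and O8-H8 change together. At what point has each bond made half of its change? O8-O10 has made half of its change by 32% of the stretch of the path in which the bonds change, and C5-O8 has made half of its change by 35% of that stretch. C6-O8 has made half of its change by 77% of that stretch, and H8-O7 has made half of its change by 84% of that stretch. The path has a single stage.

Now we turn to H8 and the oxygens O8 and O7: once 75% of the stretch of the path in which the bonds change lies behind, the electronic energy at B3LYP-D3(BJ)/def2-SVP in the gas phase has come to 0.2 kcal/mol above the complex of the two partners; C5-O8 measures 1.43 Å (bond order 0.92), C6-O8 measures 1.98 Å (0.43), H8-O7 measures 1.53 Å (0.25), O8-H8 measures 1.08 Å (0.60), O8-O10 measures 2.27 Å (0.07). From the point at 75% of that stretch the energy has 51.6 kcal/mol yet to fall to the minimum at the product end of the path. The calculation arrives at a -51.4 kcal/mol reaction energy between the minima at the two ends of the path, in electronic energy at B3LYP-D3(BJ)/def2-SVP in the gas phase.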